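`C[C:1](=O)[C:6](=[O:5])[CH:2]=[O:4]`

A: Start with the bonds. C1-H2 forms. C2-H2 breaks, C1-C6 breaks and C6-C2 breaks. The starting molecule is `C[C:1](=O)[C:6](=[O:5])[CH:2]=[O:4]`, a chain in which C1 carries a methyl group and an oxygen, C6 is the middle carbonyl carbon, and C2 is the aldehyde carbon that holds H2.

B: And what leaves?

A: C6 departs with O5 as `[O+:5]#[C-:6]`, C2 departs with O4 as `[O+:4]#[C-:2]`, and C1 keeps its methyl group and its oxygen and takes up H2, which gives `C[CH:1]=O`. The whole change is `C[C:1](=O)[C:6](=[O:5])[CH:2]=[O:4]>>[O+:5]#[C-:6].[O+:4]#[C-:2].C[CH:1]=O`.

B: H2 has to travel from C2 to C1, and C6 lies between them in the chain. What does the saddle point look like?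

A: Four of the six named atoms form a ring there, and a bond that changes lies outside that ring. The saddle point and the minima on both sides of it were optimised at B3LYP-D3(BJ)/def2-SVP in the gas phase. Every other level is a single point on those structures.

B: Then my questions are these. How high is the barrier for cutting three bonds and making one? What does each of the other levels say of the same saddle point? What does the dispersion term do?

A: The convention comes before any number: energies are given in electronic energy at B3LYP-D3(BJ)/def2-SVP in the gas phase, unless something else is named, and a barrier is counted from the minimum at the reactant end of the path. For the climb itself, the barrier in electronic energy above the minimum at the reactant end of the path in the gas phase, always with the saddle point and the minima on both sides as optimised at B3LYP-D3(BJ)/def2-SVP, comes to 59.9 kcal/mol at B3LYP-D3(BJ)/def2-SVP, 60.1 kcal/mol at B3LYP/def2-SVP, 65.3 kcal/mol at M06-2X/def2-TZVP and 65.1 kcal/mol at ωB97M-V/def2-TZVP.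

B: Now the two ends of the path. Where do the three fragments lie against the starting molecule?

A: The geometry's own level has a reaction energy of 5.9 kcal/mol in electronic energy between the minima at the two ends of the path at B3LYP-D3(BJ)/def2-SVP in the gas phase. With the dispersion term left out, the calculation finds a reaction energy of 4.2 kcal/mol in electronic energy between the minima at the two ends of the path at B3LYP/def2-SVP//B3LYP-D3(BJ)/def2-SVP in the gas phase.

B: And the two levels with the other basis set?

A: One of them yields a reaction energy of -5.1 kcal/mol in electronic energy between the minima at the two ends of the path at M06-2X/def2-TZVP//B3LYP-D3(BJ)/def2-SVP in the gas phase. The other comes out with a reaction energy of -6.0 kcal/mol in electronic energy between the minima at the two ends of the path at ωB97M-V/def2-TZVP//B3LYP-D3(BJ)/def2-SVP in the gas phase.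

B: Back to the barrier, then, and to the shifts against the level of the geometry, in the same order. The dispersion term is my opening question.

A: On that point, at B3LYP-D3(BJ)/def2-SVP, in electronic energy, the D3(BJ) dispersion term moves the barrier, counted from the minimum at the reactant end of the path, by 0.2 kcal/mol, which counts as about the same.

B: Next level.

A: Set against B3LYP-D3(BJ)/def2-SVP, M06-2X/def2-TZVP//B3LYP-D3(BJ)/def2-SVP raises the barrier, counted from the minimum at the reactant end of the path, by 5.4 kcal/mol, both in electronic energy in the gas phase.

B: And the remaining one?

A: Set against B3LYP-D3(BJ)/def2-SVP, ωB97M-V/def2-TZVP//B3LYP-D3(BJ)/def2-SVP raises the barrier, counted from the minimum at the reactant end of the path, by 5.2 kcal/mol, both in electronic energy in the gas phase.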